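Take the reaction as drawn: `FC(F)(F)[C:5]1=[C:1](C(F)(F)F)[C@:9]2(c3ccco3)O[C@H:6]1[CH:8]=[CH:2]2>>FC(F)(F)[C:5]#[C:1]C(F)(F)F.c1coc(-[c:9]2o[cH:6][cH:8][cH:2]2)c1`. C1 and C5 each carry a trifluoromethyl group. C9 carries a furan ring and the bridging oxygen, and C6 carries a hydrogen and that same oxygen. C2 and C8 are joined by a double bond, with C2 bonded to C9 and C8 bonded to C6. Two bonds break, C9-C1 and C6-C5, and C5-C1 is drawn double on the left and triple on the right. As drawn, from left to right, this step is a retro-Diels-Alder loss of an alkyne from a 7-oxanorbornadiene to a furan.

That much the drawing settles. What it leaves open is a height, and a height needs terms. How high is the saddle point? Which kind of energy does a quoted barrier belong to, and from what zero is it measured? Does the figure move once vibrations, heat and a reference concentration enter the count?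

Before any figure, the terms of the count: the level is ωB97M-V/def2-TZVP//B3LYP-D3(BJ)/def2-SVP in the gas phase and the energies are given in electronic energy, unless something else is named; a barrier is counted from the reactant at its lowest located minimum. The bare starting value for the saddle point is a 35.5 kcal/mol barrier in electronic energy above the reactant at its lowest located minimum at ωB97M-V/def2-TZVP//B3LYP-D3(BJ)/def2-SVP in the gas phase.

Does that figure survive once the molecule is allowed its vibrations? Zero-point motion is the first thing to ask about, and the calculation returns a 33.5 kcal/mol barrier in electronic energy with zero-point energy above the reactant at its lowest located minimum at ωB97M-V/def2-TZVP//B3LYP-D3(BJ)/def2-SVP in the gas phase. Going from electronic energy to electronic energy with zero-point energy at B3LYP-D3(BJ)/def2-SVP in the gas phase lowers the barrier, counted from the reactant at its lowest located minimum, by 2.0 kcal/mol.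

What of the thermal terms? The saddle point now stands at a 34.0 kcal/mol barrier in enthalpy above the reactant at its lowest located minimum at ωB97M-V/def2-TZVP//B3LYP-D3(BJ)/def2-SVP in the gas phase. Going from electronic energy to enthalpy at B3LYP-D3(BJ)/def2-SVP in the gas phase lowers the barrier, counted from the reactant at its lowest located minimum, by 1.5 kcal/mol.

The free energy still has to be known, and it comes to a 32.4 kcal/mol barrier in free energy (harmonic, 1 atm) above the reactant at its lowest located minimum at ωB97M-V/def2-TZVP//B3LYP-D3(BJ)/def2-SVP in the gas phase. Going from electronic energy to free energy (harmonic, 1 atm) at B3LYP-D3(BJ)/def2-SVP in the gas phase lowers the barrier, counted from the reactant at its lowest located minimum, by 3.1 kcal/mol.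

How much depends on the treatment of the low modes? This has to be checked separately, and the check brings a 32.8 kcal/mol barrier in free energy (low modes after Grimme, 1 atm) above the reactant at its lowest located minimum at ωB97M-V/def2-TZVP//B3LYP-D3(BJ)/def2-SVP in the gas phase.

One convention remains open. The standard state of a free energy for dissolved species fixes the reference concentration at which each species is counted. With that reference, the harmonic count stands at a 32.4 kcal/mol barrier in free energy (harmonic, 1 M) above the reactant at its lowest located minimum at ωB97M-V/def2-TZVP//B3LYP-D3(BJ)/def2-SVP in the gas phase. The low-mode count stands at a 32.8 kcal/mol barrier in free energy (low modes after Grimme, 1 M) above the reactant at its lowest located minimum at ωB97M-V/def2-TZVP//B3LYP-D3(BJ)/def2-SVP in the gas phase.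

From where is the barrier counted? The reactant is one molecule, and two zeros stand open for it: its lowest minimum, and the minimum that the path itself reaches at its reactant end. Back in electronic energy, that path end yields a 35.5 kcal/mol barrier in electronic energy above the minimum at the reactant end of the path at ωB97M-V/def2-TZVP//B3LYP-D3(BJ)/def2-SVP in the gas phase.

Where does the step lead? The step carries a 17.0 kcal/mol reaction energy in electronic energy between the minima at the two ends of the path at ωB97M-V/def2-TZVP//B3LYP-D3(BJ)/def2-SVP in the gas phase. It also carries a 10.7 kcal/mol reaction energy in electronic energy between the minima at the two ends of the path at B3LYP-D3(BJ)/def2-SVP in the gas phase.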